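`CC[C-:9]([N+:7](C)=[CH2:5])[CH:10]=[C:6](C)[CH3:8]`

The bonds to make and break are H8-C5 and H8-C8, and you can see them in the ethyl member, `CC[C-:9]([N+:7](C)=[CH2:5])[CH:10]=[C:6](C)[CH3:8]>>CC/[C:9]([N:7](C)[CH3:5])=[CH:10]/[C:6](C)=[CH2:8]`. H8-C8 breaks and H8-C5 forms, which carries H8 from the methyl carbon C8 to the methylene end C5 on N7. The drawn structures also move the double bonds: C8-C6 rises to a double bond, C6-C10 drops to a single bond, C10-C9 rises to a double bond and N7-C5 drops to a single bond.

Now change one thing. Put a 3-pyridyl group on C9 in place of the ethyl group and you have `[CH2:5]=[N+:7](C)[C-:9]([CH:10]=[C:6](C)[CH3:8])c1cccnc1`. Where does that group sit? C9 carries neither H8-C5 nor H8-C8. It is joined to N7, which holds C5, and on the other side to C10, then C6, then C8. The group stands on an atom two bonds from C5 and three from C8.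

So what do you want to know? What does the swap do to the barrier? Does it touch H8-C5, or H8-C8, at the transition state? And where does the step end?

What follows is electronic energy at ωB97M-V/def2-TZVP on geometries from B3LYP-D3(BJ)/def2-SVP in the gas phase, with each barrier counted from the reactant at its lowest located minimum, wherever nothing else is named. Take the barrier now: from the ethyl member to the 3-pyridyl member the barrier in electronic energy above the reactant at its lowest located minimum at ωB97M-V/def2-TZVP//B3LYP-D3(BJ)/def2-SVP in the gas phase goes up by 1.5 kcal/mol, from 8.2 kcal/mol to 9.7 kcal/mol.

Now to the transition states, and a word on terms: bond orders are Wiberg bond orders in the IAO basis, at B3LYP-D3(BJ)/def2-SVP. Start at C5, two bonds from C9, and its new bond to H8. How long is H8-C5 at each saddle point, and what of H8-C8 on the other side? H8-C8 at the transition state of the ethyl member, 1.28 Å, is shorter than H8-C5, 1.53 Å, and H8-C5 at the transition state of the 3-pyridyl member, 1.50 Å, is longer than H8-C8, 1.29 Å. Put the two members next to each other and you find that the two members are about the same in the H8-C5 distance, the H8-C8 distance, the share of its change in bond order that H8-C5 has made and the share of its change in bond order that H8-C8 has made, all at the transition state.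

How far has each bond come within its own member? At the transition state of the ethyl member, H8-C8 and H8-C5 are about equally far along, and at the transition state of the 3-pyridyl member, H8-C8 and H8-C5 are about equally far along. And where does each saddle point stand on the path? The transition state is early in both members.

Where does the step end, then? The reaction energy in electronic energy between the reactant and the product, each at its lowest located minimum at ωB97M-V/def2-TZVP//B3LYP-D3(BJ)/def2-SVP in the gas phase for the 3-pyridyl member, -23.2 kcal/mol, is higher than that for the ethyl member, -25.0 kcal/mol.

Go back to the barrier once more: the barrier in electronic energy above the reactant at its lowest located minimum at B3LYP-D3(BJ)/def2-SVP in the gas phase for the 3-pyridyl member, 7.4 kcal/mol, is higher than that for the ethyl member, 5.7 kcal/mol.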